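`C[C:3](=[O:6])/[CH:2]=[CH:1]\[O:9][CH:7]=O`

How does this acyl shift respond when the hydrogen on C7 is replaced by an acetoxymethyl group?

Let us begin with the drawing. The hydrogen member runs `C[C:3](=[O:6])/[CH:2]=[CH:1]\[O:9][CH:7]=O>>C/[C:3]([O:6][CH:7]=O)=[CH:2]/[CH:1]=[O:9]`. C7 carries a hydrogen and a carbonyl oxygen, and it is bonded to O9, the oxygen on C1. At the other end of the chain of C1, C2 and C3 sits O6, the carbonyl oxygen on C3, and C3 also bears a methyl group. In the step, O6-C7 forms and O9-C7 breaks. Along the chain, O6-C3 drops to a single bond, C3-C2 rises to a double bond, C2-C1 drops to a single bond and C1-O9 rises to a double bond. The other member is `C[C:3](=[O:6])/[CH:2]=[CH:1]\[O:9][C:7](=O)COC(C)=O`, with the same chain and an acetoxymethyl group in place of the hydrogen on C7. The change therefore stands on C7 itself, the atom where one bond forms and the other breaks.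

What might one foresee from that? The forecaster reasoned that a hydrogen would leave C7 as electrophilic as it can be. It expected the alkyl carbon of the new group to donate some electron density to C7 and to shield it. It expected the acetoxy oxygen to pull part of that density back. The forecaster judged that this compensation would be outweighed by the room the group takes up in the cyclic transition state and by the freedom that would let the reactant find a low minimum. The forecaster concluded that the hydrogen member should have the lower barrier, and that the gap should stay under what a plain alkyl group would bring.

Unless something else is named, an energy here is an electronic energy at ωB97M-V/def2-TZVP on geometries from B3LYP-D3(BJ)/def2-SVP in the gas phase, and a barrier is counted from the reactant at its lowest located minimum. The blind forecast that the hydrogen member would have the lower barrier holds: the barrier in electronic energy above the reactant at its lowest located minimum at ωB97M-V/def2-TZVP//B3LYP-D3(BJ)/def2-SVP in the gas phase for the acetoxymethyl member, 19.5 kcal/mol, is higher than that for the hydrogen member, 15.9 kcal/mol. As for the size of the gap, the blind forecast of 2.0 kcal/mol for the gap by which the hydrogen member would lie below the other, both barriers taken in electronic energy above the reactant at its lowest located minimum at ωB97M-V/def2-TZVP//B3LYP-D3(BJ)/def2-SVP in the gas phase, came out 1.6 kcal/mol too small, which counts as a hit. In the calculation, the barrier in electronic energy above the reactant at its lowest located minimum at ωB97M-V/def2-TZVP//B3LYP-D3(BJ)/def2-SVP in the gas phase of the acetoxymethyl member lies 3.6 kcal/mol above that of the hydrogen member.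

Now we can look at the two transition states. Charges are IAO charges and bond orders are Wiberg bond orders in the IAO basis, at B3LYP-D3(BJ)/def2-SVP. The transition state is central in both members. The breaking bond comes up now: O9-C7 at the transition state of the hydrogen member, 1.70 Å, is shorter than that bond at the transition state of the acetoxymethyl member, 1.74 Å. The forming bond is O6-C7, and within each member it stands beside O9-C7: O6-C7 at the transition state of the hydrogen member, 1.71 Å, and O9-C7, 1.70 Å, are about the same; O6-C7 at the transition state of the acetoxymethyl member, 1.74 Å, and O9-C7, 1.74 Å, are about the same.

Next, look at the carbon that carries the change: the charge on C7 at the transition state of the hydrogen member, 0.42 e, is more negative than that at the transition state of the acetoxymethyl member, 0.53 e. On the two oxygens, the two members are about the same in the charge on O6 and the charge on O9, all at the transition state.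

At the end of the step, the reaction energy in electronic energy between the separate, relaxed molecules of the two sides at ωB97M-V/def2-TZVP//B3LYP-D3(BJ)/def2-SVP in the gas phase for the hydrogen member, 2.7 kcal/mol, and that for the acetoxymethyl member, 2.5 kcal/mol, are about the same.

The level of the geometries offers its own pair of barriers: the barrier in electronic energy above the reactant at its lowest located minimum at B3LYP-D3(BJ)/def2-SVP in the gas phase for the hydrogen member, 14.5 kcal/mol, is lower than that for the acetoxymethyl member, 17.5 kcal/mol.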